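Question: for the step `COC(=O)C[C:8]1([Se@@:9](C)=[O:2])CC[CH2:5]1>>COC(=O)C[C:8]1=[CH:5]CC1.C[Se:9][OH:2]`, how high is the barrier, and what does the transition state look like?

The forecaster could see the structures, the bonds that change, the level and the medium, and it could see no number of the calculation. The step drawn here, read from left to right, is a selenoxide syn elimination.

The reactant holds a four-membered carbon ring, and the product keeps that ring with a double bond in it. C8 is a quaternary ring carbon. It carries the side chain with the ester group and is bonded to Se9, which bears a methyl group and the oxygen O2. C5 is the neighbouring ring carbon and bears H5. Read off the drawing, H5 passes from C5 to O2, and selenium leaves C8 with the oxygen attached. H5-O2 forms, H5-C5 breaks, C8-Se9 breaks, Se9-O2 drops to a single bond, and C5-C8 rises to a double bond.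

The forecaster expected the double bond inside the four-membered product ring to add cost to the step. The forecaster judged that the loss of selenium from the quaternary carbon should return part of that cost. The forecaster argued that the cyclic hydrogen transfer should be intrinsically easy. The forecaster concluded that these three items should balance out in a single figure for the barrier. At the transition state, H5-C5 was expected to be substantially broken. C8-Se9 was expected to be stretched only in part. The forecaster concluded that the transition state would be central, given the stretching of both breaking bonds and the product ring.

In the calculation, the transition state has a single imaginary frequency of 1109i cm-1. Of the stretching of the three forming and breaking bonds in the imaginary mode, H5-O2 makes up 52%, and of the stretching of the three forming and breaking bonds in the imaginary mode, H5-C5 makes up 47%. Of the stretching of the three forming and breaking bonds in the imaginary mode, C8-Se9 makes up 0%.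

Start with the carbon-hydrogen bond on C5, the bond that gives up H5. The path opens with H5-C5 at 1.10 Å at the reactant end of the path and reaches H5-C5 at 1.33 Å at the transition state. The forecast of 1.35 Å for H5-C5 was 0.02 Å too long, which counts as a hit.

Next comes the bond that ties selenium to the ring. It runs from C8-Se9 at 2.04 Å at the reactant end of the path to C8-Se9 at 2.52 Å at the transition state. The forecast of 2.40 Å for C8-Se9 was 0.12 Å too short, which counts as a hit.

The third bond is the one that carries H5 to oxygen. The optimised structures give H5-O2 at 1.27 Å and H5-O2 at 0.98 Å at the product end of the path.

Bond orders are Wiberg bond orders in the IAO basis and charges are IAO charges, at B3LYP-D3(BJ)/def2-SVP. The three bonds of the transfer and the cleavage stand as H5-O2 with a bond order of 0.42 at the transition state, H5-C5 with a bond order of 0.48 and C8-Se9 with a bond order of 0.41. The bond order of C8-Se9 at the transition state, 0.41, is smaller than that of H5-C5, 0.48. The ring bond that becomes the double bond shows C5-C8 with a bond order of 1.29 at the transition state. H5-O2 has made 51% of its change in bond order, H5-C5 has made 49% of its change in bond order and C8-Se9 has made 48% of its change in bond order. At the transition state, H5-O2 and H5-C5 are about equally far along. The three forming and breaking bonds have made 49% of their change in bond order on average at the transition state, and the computed path has a synchronicity of 0.99 at the transition state. Along the path the bonds change in one stage. As to the position of the transition state on the path, the blind forecast that the transition state would be central holds: this is a central transition state.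

The charges on the atoms at the selenium end can be read in pairs. Selenium runs from Se9 with a charge of 1.07 e at the reactant end of the path to Se9 with a charge of 0.68 e at the transition state. Oxygen runs from O2 with a charge of -0.88 e at the reactant end of the path to O2 with a charge of -0.72 e at the transition state.

That leaves the energies. Here the level is B3LYP-D3(BJ)/def2-TZVP//B3LYP-D3(BJ)/def2-SVP in the gas phase, energies are told in free energy (low modes after Grimme, 1 M) and a barrier is measured from the reactant at its lowest located minimum, save where something else is named. The step as a whole comes with a reaction energy of -7.5 kcal/mol between the separate, relaxed molecules of the two sides, in free energy (low modes after Grimme, 1 M) at B3LYP-D3(BJ)/def2-TZVP//B3LYP-D3(BJ)/def2-SVP in the gas phase. The climb to the transition state comes out as an 18.2 kcal/mol barrier above the reactant at its lowest located minimum, in free energy (low modes after Grimme, 1 M) at B3LYP-D3(BJ)/def2-TZVP//B3LYP-D3(BJ)/def2-SVP in the gas phase. The blind forecast of 24.0 kcal/mol for the barrier in free energy (low modes after Grimme, 1 M) above the reactant at its lowest located minimum at B3LYP-D3(BJ)/def2-TZVP//B3LYP-D3(BJ)/def2-SVP in the gas phase was 5.8 kcal/mol too high.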